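Look at the five-membered ring in `CC(C)[C:9]1=[CH:4][CH2:5][S:6](=O)(=O)[C:7]1(C)C`. S6 carries two oxygens and is bonded to two carbons: C5, a methylene, and C7, which bears two methyl groups. Next to C7 sits C9 with its isopropyl group, and C9 is double-bonded to C4, which holds one hydrogen. Here is the reaction as drawn: `CC(C)[C:9]1=[CH:4][CH2:5][S:6](=O)(=O)[C:7]1(C)C>>CC(C)[C:9]([CH:4]=[CH2:5])=[C:7](C)C.O=[S:6]=O`.

As drawn, from left to right, this step is a cheletropic loss of sulfur dioxide from a 3-sulfolene to a diene.

What has to happen? Two bonds break, C5-S6 and C7-S6. Across the carbon chain, you see from the drawing that C5-C4 rises to a double bond, C9-C7 rises to a double bond, and C4-C9 drops to a single bond. One sulfur bond ends at a methylene and the other at a carbon with two methyl groups, so ask yourself: do the two bonds stretch alike? How long is each at the transition state, and how far has each come?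

You start with C5-S6 at 1.83 Å at the reactant end of the path and C7-S6 at 1.88 Å. The optimised saddle point, with a single imaginary frequency of 283i cm-1, has 2.43 Å for C5-S6 and 2.26 Å for C7-S6 at the transition state. Which bond carries the motion across the saddle? Of the stretching of the two breaking bonds in the imaginary mode, C5-S6 makes up 56%.

Now for the bonding itself: bond orders are Wiberg bond orders in the IAO basis and charges are IAO charges, at B3LYP-D3(BJ)/def2-SVP. The bond order of C7-S6 at the transition state, 0.36, is larger than that of C5-S6, 0.28. In terms of progress, C5-S6 has covered 63% of the way to its product bond order at the transition state, and C7-S6 has covered 53% of the way to its product bond order. The two breaking bonds have made 58% of their change in bond order on average, and the calculation has a synchronicity of 0.91 at the transition state. What about the carbon chain? There you find a bond order of 1.43 for C5-C4 at the transition state, a bond order of 1.27 for C9-C7 and a bond order of 1.46 for C4-C9.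

So where does this point lie between reactant and product? The transition state is central. Is there any intermediate stop on the way? The path has a single stage.

How high is the climb, then? What follows is electronic energy at ωB97M-V/def2-TZVP on geometries from B3LYP-D3(BJ)/def2-SVP in the gas phase, with each barrier counted from the reactant at its lowest located minimum, wherever nothing else is named. The calculation gives a barrier that comes to 37.2 kcal/mol in electronic energy above the reactant at its lowest located minimum at ωB97M-V/def2-TZVP//B3LYP-D3(BJ)/def2-SVP in the gas phase. And where does the step end? It ends at a reaction energy of 23.8 kcal/mol in electronic energy between the separate, relaxed molecules of the two sides at ωB97M-V/def2-TZVP//B3LYP-D3(BJ)/def2-SVP in the gas phase.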